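Begin with the ring of atoms in which the bonds change, and read it straight off the reaction as drawn: `Fc1ccc([N:3]=[N+:6]=[N-:5])cc1.C[C:1](C(=O)C(F)(F)F)=[CH2:9]>>C[C@:1]1(C(=O)C(F)(F)F)[N:5]=[N:6][N:3](c2ccc(F)cc2)[CH2:9]1`. The step drawn here, read from left to right, is a 1,3-dipolar cycloaddition of an azide to an alkene. Which atoms take part? At the saddle point the reacting atoms form a ring of five atoms: N3, N6 and N5 from the azide, C9 and C1 from the alkene. Now look at what each of them carries. N3 bears the fluorinated aryl ring, C9 is a methylene end, and C1 bears the methyl group and the trifluoroacetyl group. Which bonds must change? Two bonds form, N3-C9 and N5-C1. C9-C1 drops to a single bond, and N3-N6 drops to a single bond as well. The carbonyl group on C1 is s-trans at the saddle point, with its oxygen on the side of its bond to C1 away from the double bond C9-C1.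

Where do the geometries come from? The saddle point and the minima on both sides were optimised at B3LYP-D3(BJ)/def2-SVP, and every other level you meet here is a single point on those geometries. Two questions are open for you now. How high is the barrier? And how far does that number differ from level to level?

Unless something else is named, an energy here is an electronic energy at B3LYP-D3(BJ)/def2-SVP in the gas phase and a barrier is counted from the separated molecules. For the step you have just read, the calculation gives a barrier that comes to 9.7 kcal/mol in electronic energy above the separated molecules at B3LYP-D3(BJ)/def2-SVP in the gas phase. Beside it stands a reaction energy of -23.7 kcal/mol in electronic energy between the separate, relaxed molecules of the two sides at B3LYP-D3(BJ)/def2-SVP in the gas phase.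

What happens if you keep the basis set of the optimisation and turn to another functional? This single point gives a barrier that comes to 9.4 kcal/mol in electronic energy above the separated molecules at PBE0-D3(BJ)/def2-SVP//B3LYP-D3(BJ)/def2-SVP in the gas phase. It also has a reaction energy of -31.6 kcal/mol in electronic energy between the separate, relaxed molecules of the two sides at PBE0-D3(BJ)/def2-SVP//B3LYP-D3(BJ)/def2-SVP in the gas phase. From B3LYP-D3(BJ)/def2-SVP to PBE0-D3(BJ)/def2-SVP//B3LYP-D3(BJ)/def2-SVP the barrier, counted from the separated molecules, moves by 0.3 kcal/mol: the two values count as about the same; both barriers are in electronic energy in the gas phase.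

Now change functional and basis set at once. The next single point returns a barrier that comes to 12.6 kcal/mol in electronic energy above the separated molecules at M06-2X/6-31G(d)//B3LYP-D3(BJ)/def2-SVP in the gas phase. For the two sides it has a reaction energy of -30.0 kcal/mol in electronic energy between the separate, relaxed molecules of the two sides at M06-2X/6-31G(d)//B3LYP-D3(BJ)/def2-SVP in the gas phase. From B3LYP-D3(BJ)/def2-SVP to M06-2X/6-31G(d)//B3LYP-D3(BJ)/def2-SVP the barrier, counted from the separated molecules, rises by 2.9 kcal/mol; both barriers are in electronic energy in the gas phase.

And the last level, with its own functional and its own basis set? Here you find a barrier that comes to 14.9 kcal/mol in electronic energy above the separated molecules at ωB97X-D/6-311+G(d,p)//B3LYP-D3(BJ)/def2-SVP in the gas phase. Alongside it comes a reaction energy of -26.6 kcal/mol in electronic energy between the separate, relaxed molecules of the two sides at ωB97X-D/6-311+G(d,p)//B3LYP-D3(BJ)/def2-SVP in the gas phase. From B3LYP-D3(BJ)/def2-SVP to ωB97X-D/6-311+G(d,p)//B3LYP-D3(BJ)/def2-SVP the barrier, counted from the separated molecules, rises by 5.2 kcal/mol; both barriers are in electronic energy in the gas phase.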